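`Fc1ccccc1[C:7]([C:6]1=[C:8]([CH3:5])CCC1)=[O:9]`

The bond to make is H5-O9 and the bond to break is H5-C5, in `Fc1ccccc1[C:7]([C:6]1=[C:8]([CH3:5])CCC1)=[O:9]>>Fc1ccccc1/[C:7](=[C:6]1\CCC[C:8]1=[CH2:5])[OH:9]`. The step drawn here, read from left to right, is a [1,5] sigmatropic shift of hydrogen from a methyl group, cis to the carbonyl group, to the oxygen of an enone or enal, giving a dienol. On the left-hand side sits an aryl ketone. C7 is the carbonyl carbon, double bonded to O9, and it carries two carbon groups. One is a benzene ring with fluorine on the position next to the carbon attached to C7. The other is C6, a member of a five-membered carbon ring. In that ring C6 is double bonded to C8, and three unlabelled methylene groups close the loop from C8 back to C6. C8 carries the methyl group C5, and H5 is one of the three hydrogens on C5. Neither C6 nor C8 bears a hydrogen. Reading across the arrow, H5-C5 breaks and H5-O9 forms. The double bonds shift along the chain of atoms between C5 and O9: C5-C8 rises to a double bond, C8-C6 drops to a single bond, C6-C7 rises to a double bond, and C7-O9 drops to a single bond. The product is an enol: O9 is now a hydroxyl group on C7, and C5 is a terminal methylene group with two hydrogens, on C8. C6 and C8 are now neighbouring ring carbons that each carry a double bond pointing out of the ring.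

Both barriers count from the reactant at its lowest located minimum, at B3LYP-D3(BJ)/def2-SVP in the gas phase, with geometries and harmonic frequencies of that level; in this class one molecule passes through the saddle point. To the electronic barrier is added the change in zero-point energy, the energy that a molecule's vibrations keep even at absolute zero. This step's barrier is 28.4 kcal/mol in electronic energy and 25.6 kcal/mol with zero-point energy: a correction of -2.8 kcal/mol. The median of the corrections over 225 counted steps of this class is -2.6 kcal/mol; between -2.8 kcal/mol and -2.5 kcal/mol lie four of five; the step told here lies at the lower end of that range. Taking 2.6 kcal/mol off the electronic barrier of each of these steps gave the one with zero-point energy to within 0.2 kcal/mol in at least four cases in five: the margin to keep. Tried on this step: 28.4 kcal/mol with 2.6 kcal/mol taken off comes to 25.8 kcal/mol; the calculation gives 25.6 kcal/mol: 0.2 kcal/mol off, inside the margin.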